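`C[C:8](=[CH2:9])[C:6](F)=[CH2:5].Clc1ccc(C[CH:1]=[O:2])cc1`

Fluorine sits on C6 and a methyl group on C8 of the diene, and C5 and C9 are its two methylene ends. The aldehyde carbon C1 carries a hydrogen and a benzyl group whose ring bears chlorine opposite the point of attachment. The reaction as drawn is `C[C:8](=[CH2:9])[C:6](F)=[CH2:5].Clc1ccc(C[CH:1]=[O:2])cc1>>C[C:8]1=[C:6](F)[CH2:5][C@@H:1](Cc2ccc(Cl)cc2)[O:2][CH2:9]1`. Two bonds form, C5-C1 and C9-O2, and they close a six-membered ring in the drawn product. C1-O2 drops to a single bond, C5-C6 drops to a single bond, C8-C9 drops to a single bond, and C6-C8 rises to a double bond. In the product, fluorine and the methyl group stand on the two carbons of the ring double bond, and the oxygen lies between C1 and C9. As drawn, from left to right, this step is a hetero-Diels-Alder reaction of a diene with a heterodienophile.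

The saddle point of this step and the minima on both sides were optimised at B3LYP-D3(BJ)/def2-SVP, and every other level in this account is a single point on those geometries. At the saddle point the reacting atoms form a ring of six atoms, in an endo arrangement. How high is the barrier on these geometries, and how much energy does the step release? How far does each number differ from one level to the next?

The setting, unless another is named: electronic energy, B3LYP-D3(BJ)/def2-SVP, the gas phase, with a barrier measured from the separated molecules. The calculation arrives at a barrier of 14.9 kcal/mol at B3LYP-D3(BJ)/def2-SVP in the gas phase, in electronic energy, above the separated molecules. The step comes with a -29.1 kcal/mol reaction energy at B3LYP-D3(BJ)/def2-SVP in the gas phase, in electronic energy, between the separate, relaxed molecules of the two sides.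

Basis sets come next. One alternative yields a barrier of 13.8 kcal/mol at B3LYP-D3(BJ)/6-31G(d)//B3LYP-D3(BJ)/def2-SVP in the gas phase, in electronic energy, above the separated molecules. Beside it stands a -29.4 kcal/mol reaction energy at B3LYP-D3(BJ)/6-31G(d)//B3LYP-D3(BJ)/def2-SVP in the gas phase, in electronic energy, between the separate, relaxed molecules of the two sides. From B3LYP-D3(BJ)/def2-SVP to B3LYP-D3(BJ)/6-31G(d)//B3LYP-D3(BJ)/def2-SVP the barrier, counted from the separated molecules, falls by 1.1 kcal/mol; both barriers are in electronic energy in the gas phase. The second alternative yields a barrier of 20.2 kcal/mol at B3LYP-D3(BJ)/def2-TZVP//B3LYP-D3(BJ)/def2-SVP in the gas phase, in electronic energy, above the separated molecules. Its counterpart for the whole step is a -22.8 kcal/mol reaction energy at B3LYP-D3(BJ)/def2-TZVP//B3LYP-D3(BJ)/def2-SVP in the gas phase, in electronic energy, between the separate, relaxed molecules of the two sides. From B3LYP-D3(BJ)/def2-SVP to B3LYP-D3(BJ)/def2-TZVP//B3LYP-D3(BJ)/def2-SVP the barrier, counted from the separated molecules, rises by 5.3 kcal/mol; both barriers are in electronic energy in the gas phase.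

Two other functionals remain, each with the basis set of the optimisation. The single point with the one returns a barrier of 13.2 kcal/mol at PBE0-D3(BJ)/def2-SVP//B3LYP-D3(BJ)/def2-SVP in the gas phase, in electronic energy, above the separated molecules. For the whole step it returns a -37.8 kcal/mol reaction energy at PBE0-D3(BJ)/def2-SVP//B3LYP-D3(BJ)/def2-SVP in the gas phase, in electronic energy, between the separate, relaxed molecules of the two sides. From B3LYP-D3(BJ)/def2-SVP to PBE0-D3(BJ)/def2-SVP//B3LYP-D3(BJ)/def2-SVP the barrier, counted from the separated molecules, falls by 1.7 kcal/mol; both barriers are in electronic energy in the gas phase. The single point with the other returns a barrier of 17.7 kcal/mol at ωB97X-D/def2-SVP//B3LYP-D3(BJ)/def2-SVP in the gas phase, in electronic energy, above the separated molecules. For the whole step it returns a -34.9 kcal/mol reaction energy at ωB97X-D/def2-SVP//B3LYP-D3(BJ)/def2-SVP in the gas phase, in electronic energy, between the separate, relaxed molecules of the two sides. From B3LYP-D3(BJ)/def2-SVP to ωB97X-D/def2-SVP//B3LYP-D3(BJ)/def2-SVP the barrier, counted from the separated molecules, rises by 2.8 kcal/mol; both barriers are in electronic energy in the gas phase.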